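Which groups sit at the reacting carbons of `COC(=O)[C@@]1(OC(C)=O)C[C@@:4]2(C)[N:1]=[N:3][C@@H:8]1[N:7]=[N:6]2>>COC(=O)[C@@]1(OC(C)=O)C[C:4](C)=[N:1][N:3]=[CH:8]1.[N:7]#[N:6]`? C4 carries a methyl group and has a methylene carbon as neighbour. C8 carries a hydrogen, and its carbon neighbour holds both a methyl ester group and an acetoxy group. The step drawn here, read from left to right, is a retro-Diels-Alder loss of dinitrogen from the bicyclic adduct of an azine and an alkene.

How is the reactant built? It is a bicycle with C4 and C8 as its bridgeheads. Three bridges of two atoms each join them: N1 and N3, drawn with a double bond between them; N6 and N7, drawn the same way; and the methylene carbon with the carbon bearing the ester and acetoxy groups. Any two of these bridges close a six-membered ring. N1 and N6 are bonded to C4, N3 and N7 to C8.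

Which bonds are lost? C4-N6 breaks and N7-C8 breaks. These two bonds hold the bridge of N6 and N7, which departs as `[N:7]#[N:6]`, and N6-N7 rises to a triple bond.

What is new in the ring that remains? In `COC(=O)[C@]1(OC(C)=O)[CH:8]=[N:3][N:1]=[C:4](C)C1`, the six ring atoms are C4, N1, N3, C8 and the two carbons of the third bridge. C4-N1 rises to a double bond, C8-N3 rises to a double bond, and N3-N1 drops to a single bond. C4 and C8 now each bear three neighbours, one of them a doubly bonded nitrogen, and the two are stereocentres in the reactant alone.

The geometries come from B3LYP-D3(BJ)/def2-SVP; the barriers, electronic energies in the gas phase, count from the reactant at its lowest located minimum. From M06-2X/def2-TZVP to ωB97M-V/def2-TZVP this step's barrier goes from 9.9 kcal/mol to 11.2 kcal/mol: by +1.3 kcal/mol. Among the 376 steps of its class computed alike the median move is +1.3 kcal/mol; between +1.2 kcal/mol and +1.5 kcal/mol lie eight of ten: this step lies inside that span. Take the barrier at M06-2X/def2-TZVP of a next step computed alike and add the median of its class; the barrier at ωB97M-V/def2-TZVP should lie within 0.2 kcal/mol of that: eight of ten or more of the counted steps lay inside. If nothing is added, this step's barrier at M06-2X/def2-TZVP is 1.3 kcal/mol off the one at ωB97M-V/def2-TZVP; the class's median added gives a sum of 11.2 kcal/mol, 0.0 kcal/mol away: within the allowance. This step is itself among the 376 steps counted.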